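`C1CC12[CH:5]=[CH:4][CH:8]=[CH:7]2.C[C:6](c1ccco1)=[S:1]>>C[C@@:6]1(c2ccco2)[C@@H:5]2C3(CC3)[C@@H:7]([CH:8]=[CH:4]2)[S:1]1`

`C1CC12[CH:5]=[CH:4][CH:8]=[CH:7]2.C[C:6](c1ccccc1)=[S:1]>>C[C@@:6]1(c2ccccc2)[C@@H:5]2C3(CC3)[C@@H:7]([CH:8]=[CH:4]2)[S:1]1`

The two reactions drawn here belong to one class: read from left to right, each is a hetero-Diels-Alder reaction of a diene with a thiocarbonyl compound.

The diene is the same in the 2-furyl member and the phenyl member: a five-membered carbon ring with double bonds at C5-C4 and C8-C7, whose fifth ring atom, bonded to both C5 and C7, is a spiro carbon that also belongs to a cyclopropane ring. The partner in each reaction is a thioketone with a carbon-sulfur double bond, C6-S1, and C6 carries a methyl group in both. Two bonds form, C5-C6 and C7-S1, and no bond breaks. C6-S1 drops to a single bond. C5-C4 and C8-C7 each drop to a single bond, and C4-C8 rises to a double bond. The one group that is changed is the other substituent on C6: in the 2-furyl member it is a furan ring, five-membered with one oxygen, attached through the carbon next to that oxygen; in the phenyl member it is a six-membered carbon ring. This group sits directly on C6, an atom that gains a bond, and it takes part in neither of the bonds that form. Each product is a bicycle: a six-membered ring of C5, C6, S1, C7, C8 and C4, bridged between C5 and C7 by the spiro carbon, which keeps its cyclopropane ring. In the product, C6 is a saturated carbon bearing the methyl group, the varied group, S1 and C5.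

Every barrier below is an electronic energy in the gas phase; both levels use one set of geometries, optimised at B3LYP-D3(BJ)/def2-SVP; a barrier means, for both members, the height above the separated molecules; gaps of 1.0 kcal/mol or less are left uncalled.

At B3LYP-D3(BJ)/def2-SVP the barrier is 6.3 kcal/mol for the 2-furyl member and 5.4 kcal/mol for the phenyl member; at 0.9 kcal/mol apart the two are too close to call.

For the 2-furyl member the barrier at B3LYP-D3(BJ)/def2-TZVP is 10.7 kcal/mol, for the phenyl member it is 9.5 kcal/mol, a gap of 1.2 kcal/mol with the phenyl member as the lower.

The 2-furyl member's barrier moves by +4.4 kcal/mol from B3LYP-D3(BJ)/def2-SVP to B3LYP-D3(BJ)/def2-TZVP, the phenyl member's by +4.1 kcal/mol; taken as the phenyl member's barrier less the 2-furyl member's, the gap is -0.9 kcal/mol at B3LYP-D3(BJ)/def2-SVP and -1.2 kcal/mol at B3LYP-D3(BJ)/def2-TZVP, a move of 0.3 kcal/mol.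

Over 80 counted pairs, made of 107 reactions of this class, the median size of a barrier's move is 3.5 kcal/mol, that of a gap's move 0.2 kcal/mol; 0.5 kcal/mol or less is the move of eight gaps in ten; taken over the 57 pairs whose gap is called at B3LYP-D3(BJ)/def2-SVP: the same order at B3LYP-D3(BJ)/def2-TZVP in 56, the other order in none, too close to call in 1; the class's count takes in this pair too.

For a further pair of this class, take the gap at B3LYP-D3(BJ)/def2-SVP as the estimate of the gap at B3LYP-D3(BJ)/def2-TZVP, usually to within 0.5 kcal/mol; against a gap's 0.2 kcal/mol, a barrier's own median move is 3.5 kcal/mol: twice as much or more; these numbers are on the change of level alone, not on how true either level is.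

The gap of this pair moves by 0.3 kcal/mol, which lies within the 0.5 kcal/mol that covers eight cases of ten; too close to call at B3LYP-D3(BJ)/def2-SVP, the pair's order is called at B3LYP-D3(BJ)/def2-TZVP: the phenyl member has the lower barrier.

How often such an estimate holds was counted on some computed cases of the class; for further cases it may hold less often.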